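`FC(F)(F)[C:6]([O:4][CH2:9][CH:8]=[CH2:5])=[S:2]`

On C6 of `FC(F)(F)[C:6]([O:4][CH2:9][CH:8]=[CH2:5])=[S:2]>>FC(F)(F)[C:6](=[O:4])[S:2][CH2:5][CH:8]=[CH2:9]` sits a trifluoromethyl group, and the same carbon carries S2 by a double bond and O4 by a single bond. O4 bears an allyl chain with no further group on it: C9 is a methylene carbon joined to O4, C8 is the middle carbon with a single hydrogen, and C5 is the far methylene end, joined to C8 by a double bond. The reactant is a neutral, open-chain molecule. At the saddle point, S2, C6, O4, C9, C8 and C5 make up a ring of six atoms. Across this ring S2-C5 forms, and the sulfur now bears the allyl chain through what was its far end; O4-C9 breaks, and the oxygen keeps C6 as its one neighbour. C6-O4 rises to a double bond, giving a carbonyl group, and S2-C6 drops to a single bond. Along the chain, C8-C5 drops to a single bond and C9-C8 rises to a double bond, with C9 as the new methylene end of the alkene.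

For this reaction's class there is a card (a summary in numbers, counted over reactions of one class), made from 40 reactions that we computed ourselves; as drawn, each is a [3,3] rearrangement of an O-allylic thiono compound to the S-allylic thiolo compound, drawn as one step; all of them start from an O-allylic S-methyl xanthate, N,N-dimethylthionocarbamate, O-methyl thionocarbonate or thionoester, and bear on the allyl part no group, one group on the middle carbon, or two methyl groups on the carbon that bears oxygen or the far end carbon; for each the path counted is the one that passes through a boat-shaped saddle point. The setting: electronic energy, ωB97M-V/def2-TZVP//B3LYP-D3(BJ)/def2-SVP, the gas phase; a barrier is measured from the minimum at the reactant end of the path. From 26.7 kcal/mol to 34.3 kcal/mol run the middle eight tenths of the card's barriers; the median of all is 31.5 kcal/mol. With each member left out in turn, the median of the others misses its barrier by 2.1 kcal/mol on the mean and comes within two kcal/mol for 65% of them. The other members' median gives this reaction 31.5 kcal/mol. The calculation on this reaction itself puts the barrier at 29.4 kcal/mol. This barrier lies inside the span in which eight of ten of the card's barriers lie. Estimate and calculation lie 2.1 kcal/mol apart, the estimate too high; on the mean the card errs by 2.1 kcal/mol, so this miss is about as large. At the saddle point, S2-C5 measures 2.43 Å to 2.67 Å in eight of ten of the card's reactions, 2.58 Å by the card's estimate and 2.60 Å in the calculation; O4-C9 measures 1.83 Å to 1.94 Å in eight of ten of the card's reactions, 1.90 Å by the card's estimate and 1.92 Å in the calculation.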